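`C[S:2]CC1CC1.C1CC1[CH2:4][Cl:7]`

Let us read the board first. S2 carries a methyl group and a cyclopropylmethyl group, and C4 is a methylene carbon bearing Cl7 and a cyclopropyl group. Each partner holds one ring of three carbons. The whole step is drawn as `C[S:2]CC1CC1.C1CC1[CH2:4][Cl:7]>>C[S@+:2](CC1CC1)[CH2:4]C1CC1.[Cl-:7]`.

The step drawn here, read from left to right, is a bimolecular alkylation of a sulfide by an alkyl halide to a sulfonium salt.

Two bonds are on the list, and both sit at C4. S2-C4 forms and C4-Cl7 breaks. On the right, S2 bears three carbon groups and a formal positive charge, and Cl7 stands alone as chloride.

What would we look for from these drawings alone? The forecaster reasoned that chloride would leave readily enough and that the polar medium would stabilise the separating charge, so the barrier from the complex should be eased. The forecaster reasoned that S2 would come in close to C4 while Cl7 stayed largely attached. It reasoned that C4-Cl7 would stretch appreciably only once S2-C4 had begun to form, so that bond formation should lead. The forecaster judged that the transition state would already carry much of the charge, so it expected a late transition state. The forecaster pictured one continuous stage through one transition state with no intermediate.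

Now we turn to the calculation and walk the path from the complex. For the board, unless something else is named, an energy here is an electronic energy at B3LYP-D3(BJ)/ma-def2-SVP (with p functions on hydrogen) in a conductor-like polarizable continuum model of acetonitrile, and a barrier is counted from the complex of the two partners; the geometries were optimised in that medium too. A second convention goes up beside it: the bond orders are of Wiberg's kind, in the IAO basis.

Where does the transition state lie? The transition state lies at 45% of the stretch of the path in which the bonds change. The blind forecast that the transition state would be late does not hold: judged by how far the bond changes have come, the transition state is central.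

Let us put our eyes on S2 and Cl7, the two atoms that share C4 at the top. 45% into the stretch of the path in which the bonds change, the electronic energy at B3LYP-D3(BJ)/ma-def2-SVP (with p functions on hydrogen) in a conductor-like polarizable continuum model of acetonitrile stands at 13.2 kcal/mol above the complex of the two partners; S2-C4 is 2.66 Å long (bond order 0.28), C4-Cl7 is 2.50 Å long (0.35).

How high is the climb from the complex? The calculation gives a 13.2 kcal/mol barrier in electronic energy above the complex of the two partners at B3LYP-D3(BJ)/ma-def2-SVP (with p functions on hydrogen) in a conductor-like polarizable continuum model of acetonitrile. Right beside it stands a 22.1 kcal/mol barrier in electronic energy above the complex of the two partners at ωB97M-V/def2-TZVP//B3LYP-D3(BJ)/ma-def2-SVP (with p functions on hydrogen) in a conductor-like polarizable continuum model of acetonitrile. On the height, the blind forecast of 22.0 kcal/mol for the barrier in electronic energy above the complex of the two partners at B3LYP-D3(BJ)/ma-def2-SVP (with p functions on hydrogen) in a conductor-like polarizable continuum model of acetonitrile came out 8.8 kcal/mol too high.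

Do S2-C4 and C4-Cl7 change together or one after the other? At the transition state, C4-Cl7 is further along than S2-C4. C4-Cl7 reaches half of its change at 35% of the stretch of the path in which the bonds change, and S2-C4 reaches half of its change at 61% of that stretch. The blind forecast that S2-C4 would change before C4-Cl7 along the path does not hold: along the path S2-C4 lags behind C4-Cl7. As for the shape of the path, the forecast that the path would run in one stage holds: along the path the bonds change in one stage.

We walk on past the top and keep our eyes on Cl7. 74% into the stretch of the path in which the bonds change, the electronic energy at B3LYP-D3(BJ)/ma-def2-SVP (with p functions on hydrogen) in a conductor-like polarizable continuum model of acetonitrile stands at 8.6 kcal/mol above the complex of the two partners; S2-C4 is 2.31 Å long (bond order 0.63), C4-Cl7 is 2.83 Å long (0.10).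

The point at 74% of that stretch is not the path's end: its energy stands 19.2 kcal/mol above the minimum at the product end of the path. The calculation puts the step at a reaction energy of -10.6 kcal/mol in electronic energy between the minima at the two ends of the path at B3LYP-D3(BJ)/ma-def2-SVP (with p functions on hydrogen) in a conductor-like polarizable continuum model of acetonitrile.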